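`Br[C:4]([CH:2]=[CH2:7])=[CH2:6].O=C/[CH:1]=[CH:9]/Cl`

The ring of six atoms in which the bonds change runs C1, C6, C4, C2, C7, C9 and back to C1. Four of these carbons belong to the diene and two to the alkene. The diene is `Br[C:4]([CH:2]=[CH2:7])=[CH2:6]`, or plain `C=CC(=C)Br`: an open chain of four carbons in the order C6, C4, C2, C7, with two double bonds joined by a single bond. C6 and C7 are its two methylene ends. C2 carries one hydrogen and C4 carries the bromine, which puts the halogen on an inner carbon of the diene, right next to the end C6. The alkene is `O=C/[CH:1]=[CH:9]/Cl`, or plain `O=C/C=C/Cl`. It is a small aldehyde: the formyl group sits on C1, the chlorine sits on C9, and each of these two carbons keeps one hydrogen. The double bond is E, with formyl and chlorine across it from each other.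

Now what happens at these atoms. Two bonds form: C7-C9 forms between a methylene end and the chlorine-bearing carbon, and C6-C1 forms between the other methylene end and the formyl-bearing carbon. In the same step, C2-C4 rises to a double bond, C7-C2 drops to a single bond, C4-C6 drops to a single bond and C9-C1 drops to a single bond. Nothing breaks outright. The transition state is endo, with the diene s-cis.

The product is `O=C[C@@H:1]1[CH2:6][C:4](Br)=[CH:2][CH2:7][C@H:9]1Cl`, or plain `O=C[C@@H]1CC(Br)=CC[C@H]1Cl`, a six-membered carbocycle with one double bond in the ring. The bromine stays on C4, now a ring alkene carbon with C2 as its neighbour in the double bond. The formyl group stays on C1 and the chlorine on C9, and these two ring carbons are neighbours and are drawn as defined stereocentres. C6 is the methylene between C1 and C4; C7 is the methylene between C2 and C9.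

For this reaction's class there is a card, counted over 49 reactions that we computed ourselves; as drawn, each is a Diels-Alder reaction, and each has a path that joins its two ends; all of them are computed here along the path that puts the dienophile's carbonyl, cyano or nitro group endo (under the diene, towards its two inner carbons) and places the carbon that bears it 1,3 to the diene's substituted carbon on the new ring, and pair a 2-substituted open-chain diene with an (E)-1,2-disubstituted alkene. At ωB97M-V/def2-TZVP//B3LYP-D3(BJ)/def2-SVP in the gas phase, all energies are electronic; a barrier counts from the separated molecules. On the card the middle eight tenths of the barriers run from 15.5 kcal/mol to 25.4 kcal/mol, around a median of 19.3 kcal/mol. Tried on its own members, each left out in turn, the median of the others misses the calculated barrier by 3.1 kcal/mol on the mean; 37% of these estimates lie within two kcal/mol. The card's estimate for this reaction, made without it, comes to 19.3 kcal/mol. The barrier from the calculation itself is 18.0 kcal/mol. That lies inside the span of the card's middle eight tenths. At 1.3 kcal/mol too high, the estimate's miss is smaller than the card's mean error of 3.1 kcal/mol. At the saddle point, C7-C9: between 2.07 Å and 2.22 Å in eight of ten of the card's reactions, 2.15 Å by the card's estimate, 2.11 Å in the calculation; C6-C1: between 2.24 Å and 2.47 Å in eight of ten of the card's reactions, 2.32 Å by the card's estimate, 2.43 Å in the calculation. The saddle point is early, judged by how far the bond changes have come.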